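In `CC(=O)c1ccc([CH2:7][S:9][S@@:5](C)=[O:2])cc1>>CC(=O)c1ccc([CH:7]=[S:9])cc1.C[S:5][OH:2]`, C7 carries H7, S9 and a benzene ring with an acetyl group para to it. S9 is bound to S5, which bears a methyl group and the sulfinyl oxygen O2.

Which bonds change? The H7-O2 bond forms, and the H7-C7 and S9-S5 bonds break. C7-S9 rises to a double bond and S5-O2 drops to a single bond. The atoms H7, C7, S9, S5 and O2 form a ring of five atoms at the transition state. The step drawn here, read from left to right, is a syn elimination of a thiosulfinate over five centres, giving a thiocarbonyl compound and a sulfenic acid.

What might the structures promise? The forecaster reasoned that the S9-S5 bond was weak and long. It reasoned that the forming carbon-sulfur double bond would be conjugated with the ring and the acetyl group, which should lower the transition state. The forecaster thought that the new pi bond would be intrinsically weak. The barrier should be eased by the weak S9-S5 bond and the conjugation and kept up by the weak pi bond. For the reaction energy, the forecaster argued that the new H7-O2 bond would be strong. It thought the pi bond and the sulfenic acid poor compensation for the bonds lost. The step should be endothermic.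

How high is the climb? Energies are given in electronic energy at ωB97M-V/def2-TZVP//B3LYP-D3(BJ)/def2-SVP in the gas phase, unless something else is named, and a barrier is counted from the reactant at its lowest located minimum. The calculation finds a barrier in electronic energy above the reactant at its lowest located minimum at ωB97M-V/def2-TZVP//B3LYP-D3(BJ)/def2-SVP in the gas phase that comes to 25.4 kcal/mol. The blind forecast of 32.0 kcal/mol for the barrier in electronic energy above the reactant at its lowest located minimum at ωB97M-V/def2-TZVP//B3LYP-D3(BJ)/def2-SVP in the gas phase came out 6.6 kcal/mol too high.

What do the other kinds of energy make of the same saddle point? With zero-point energy, the step has a barrier in electronic energy with zero-point energy above the reactant at its lowest located minimum at ωB97M-V/def2-TZVP//B3LYP-D3(BJ)/def2-SVP in the gas phase that comes to 21.8 kcal/mol. In enthalpy it shows a barrier in enthalpy above the reactant at its lowest located minimum at ωB97M-V/def2-TZVP//B3LYP-D3(BJ)/def2-SVP in the gas phase that comes to 21.6 kcal/mol. Next comes a barrier in free energy (harmonic, 1 atm) above the reactant at its lowest located minimum at ωB97M-V/def2-TZVP//B3LYP-D3(BJ)/def2-SVP in the gas phase that comes to 21.7 kcal/mol.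

The treatment of low modes after Grimme gives each vibration an entropy between that of a harmonic oscillator and that of a free rotor, closer to the rotor the softer the vibration, while zero-point energy and enthalpy stay harmonic. That treatment yields a barrier in free energy (low modes after Grimme, 1 atm) above the reactant at its lowest located minimum at ωB97M-V/def2-TZVP//B3LYP-D3(BJ)/def2-SVP in the gas phase that comes to 21.8 kcal/mol. The standard state comes next, with a barrier in free energy (harmonic, 1 M) above the reactant at its lowest located minimum at ωB97M-V/def2-TZVP//B3LYP-D3(BJ)/def2-SVP in the gas phase that comes to 21.7 kcal/mol and a barrier in free energy (low modes after Grimme, 1 M) above the reactant at its lowest located minimum at ωB97M-V/def2-TZVP//B3LYP-D3(BJ)/def2-SVP in the gas phase that comes to 21.8 kcal/mol.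

Where does the count begin? All of these start from the reactant at its lowest located minimum. The minimum at the reactant end of the path is a starting point of its own, and from it the step has a barrier in electronic energy above the minimum at the reactant end of the path at ωB97M-V/def2-TZVP//B3LYP-D3(BJ)/def2-SVP in the gas phase that comes to 24.1 kcal/mol.

Where does the step lead? The path ends with a reaction energy in electronic energy between the minima at the two ends of the path at ωB97M-V/def2-TZVP//B3LYP-D3(BJ)/def2-SVP in the gas phase that comes to 14.7 kcal/mol. The same two minima show a reaction energy in electronic energy between the minima at the two ends of the path at B3LYP-D3(BJ)/def2-SVP in the gas phase that comes to 3.4 kcal/mol. The two sides stand at a reaction energy in electronic energy between the separate, relaxed molecules of the two sides at ωB97M-V/def2-TZVP//B3LYP-D3(BJ)/def2-SVP in the gas phase that comes to 19.7 kcal/mol. The blind forecast of 18.0 kcal/mol for the reaction energy in electronic energy between the separate, relaxed molecules of the two sides at ωB97M-V/def2-TZVP//B3LYP-D3(BJ)/def2-SVP in the gas phase came out 1.7 kcal/mol too low, which counts as a hit.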